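`C[C:4](=O)[C@@H:9](N)[C:3](O)=[O:5]`

Start with the ring in which the bonds change, the four reacting atoms C4, C9, C3 and O5 at the saddle point, and read them off the reaction as drawn: `C[C:4](=O)[C@@H:9](N)[C:3](O)=[O:5]>>C[C:4](=O)[O:5]/[C:3](O)=[CH:9]/N`. A carbon-oxygen bond forms, a carbon-carbon bond breaks, a carbon-carbon single bond becomes a double bond and a carbon-oxygen double bond becomes a single bond: this pattern the step shares with the other members of its class, steps that start from one molecule, all from two public data sets, all recomputed at one level. For the class it counts which bonds change and which of them share an atom, nothing else in the molecule; no member has more than 10 non-hydrogen atoms. What is the reactant? It is a carboxylic acid with a chain of four carbons. C3 is the acid carbon, and it carries O5 as its carbonyl oxygen along with a hydroxyl group. Next to it stands C9, a stereocentre with an amino group and one hydrogen. C9 is also bonded to C4, the carbonyl carbon of an acetyl group, and C4 carries a methyl group and its own carbonyl oxygen. Which bonds change, then? C9-C4 breaks and C4-O5 forms. Between the other two atoms of the ring, C9-C3 rises to a double bond, and C3-O5 drops to a single bond. What do you get? You get an enol ester: the acetyl group now stands on O5, C3 bears O5 and the hydroxyl group, and C9 bears the amino group and its hydrogen, with the stereocentre gone. Measured from the minimum at the reactant end of the path, the two barriers share one level, B3LYP-D3(BJ)/def2-SVP in the gas phase, which also gave geometries and harmonic frequencies; in this class one molecule passes through the saddle point. Zero-point energy is what a molecule's vibrations keep at absolute zero; a barrier takes in its change from starting point to saddle point. This step's barrier is 59.1 kcal/mol in electronic energy and 57.2 kcal/mol with zero-point energy: a correction of -1.9 kcal/mol. 244 steps of the class are counted: their median correction is -2.4 kcal/mol, and four of five run from -3.3 kcal/mol to -1.3 kcal/mol; this step's correction lies inside that range. The rule to carry over: electronic barrier less 2.4 kcal/mol gives the barrier with zero-point energy, within 1.1 kcal/mol for at least four in five counted steps. The rule's answer for this step is 56.7 kcal/mol, the calculated barrier 57.2 kcal/mol; they part by 0.5 kcal/mol: inside the margin.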